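Which bonds form and which break in these two reactions, and what does the calculation give for each of them?

Let us write both down, the first reaction `C=[C:2]([CH:9]1[O:1][CH2:11]1)[C:6](C)(C)C>>C=[C:2]=[CH:9][C:6](C)(C)C.[O:1]=[CH2:11]` and the second reaction `C[CH2:12][C:8](=O)[NH:10][CH:3]=[O:13]>>[O+:13]#[C-:3].C[CH3:12].O=[C:8]=[NH:10]`.

Begin with the bonds in the first reaction. One bond forms in it and three break. C6-C9 forms. C6-C2 breaks, C9-C11 breaks and C9-O1 breaks. Two other bonds stay in place and change in order: C9-C2 rises to a double bond, and C11-O1 rises to a double bond.

The second reaction has the same count. One bond forms in it and three break. C12-H3 forms. C3-H3 breaks, C12-C8 breaks and N10-C3 breaks. Two other bonds stay in place and change in order: N10-C8 rises to a double bond, and C3-O13 rises to a triple bond.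

Now read the atoms behind those labels, starting with the reactant of the first reaction. It has a terminal methylene joined by a double bond to C2. C2 carries two groups beside that: a tert-butyl group, attached through its quaternary carbon C6, and a three-membered epoxide ring, attached through C9. The ring holds C9, O1 and C11. C9 bears one hydrogen and C11 bears two.

Follow C6 from left to right. At the left it sits on C2; at the right it sits on C9. C2 and C9 are neighbours, so the tert-butyl group moves across one bond, from one carbon to the next. The epoxide ring is gone at the right. C9 has lost both of its ring bonds, the one to O1 and the one to C11, while O1 and C11 remain joined to each other. That pair leaves with the two hydrogens of C11 as formaldehyde. What remains is a row of three carbons, the terminal methylene, C2 and C9, joined by two double bonds: an allene, with the tert-butyl group and one hydrogen on C9. No hydrogen changes its carbon anywhere in the first reaction. Nine hydrogens sit on the tert-butyl group, two on the terminal methylene, one on C9 and two on C11, which makes fourteen bonds to hydrogen in the reactant, and all fourteen are still there at the right.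

The reactant of the second reaction is an open chain with no ring. It starts at a methyl group joined to C12, which is a methylene carbon. The two make an ethyl group. C12 is attached to the carbonyl carbon C8, and C8 is attached to N10. N10 carries one hydrogen and the formyl group, whose carbon is C3. C3 holds H3 and a double bond to O13. The nitrogen stands between two carbonyl groups, a propanoyl group on one side and a formyl group on the other.

Walk along the chain from C12: C8, then N10, then C3, then H3. Four bonds separate C12 from H3 in the drawing, and the new bond C12-H3 joins the two ends of that run of atoms. H3 moves from the formyl carbon to the methylene carbon of the ethyl group. The one chain comes apart into three molecules. C12 with its methyl neighbour and H3 makes ethane. C3 and O13 leave as carbon monoxide, drawn with a triple bond, a negative formal charge on C3 and a positive one on O13. C8 and N10 stay joined, C8 keeps its oxygen and N10 keeps its hydrogen: that is isocyanic acid, with C8 holding two double bonds, one to oxygen and one to N10. The count of hydrogens here runs three on the methyl group, two on C12, one on N10 and H3 on C3, which makes seven bonds to hydrogen in the reactant.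

Now lay the two drawings next to each other. Each reaction makes a small molecule with a multiple bond between carbon and oxygen, formaldehyde in the first reaction and carbon monoxide in the second reaction. Each also leaves three atoms in a row joined by two double bonds, the allene in the first reaction and isocyanic acid in the second reaction. The drawings part in other places. The first reaction opens a three-membered ring, and the second reaction starts from an open chain. In the first reaction the group that changes its place is a tert-butyl group, and in the second reaction it is a single hydrogen. The first reactant holds one oxygen and no nitrogen; the second holds two oxygens and a nitrogen. The first reaction ends with two molecules and the second reaction ends with three.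

Side by side, in the second reaction a hydrogen is among the atoms whose bonds form or break, in the first reaction none is; both start from one molecule and end as more than one; the two are paired because their electronic barriers lie within 5.0 kcal/mol, their heavy atoms within three, they share no molecule and are not of one class.

All barriers here stand at ωB97M-V/def2-TZVP on geometries from B3LYP-D3(BJ)/def2-SVP in the gas phase; each barrier is counted from the minimum at the reactant end of the path. A frequency calculation at B3LYP-D3(BJ)/def2-SVP gives the zero-point and thermal terms; the temperature is 298.15 K.

The barrier of the first reaction, kind by kind, in kcal/mol: 96.3 (electronic energy), 91.7 (with zero-point energy), 92.4 (enthalpy), 90.7 (free energy, harmonic, 1 atm), 90.9 (free energy, low modes after Grimme, 1 M).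

The barrier of the second reaction, kind by kind, in kcal/mol: 96.7 (electronic energy), 90.5 (with zero-point energy), 91.0 (enthalpy), 90.0 (free energy, harmonic, 1 atm), 90.1 (free energy, low modes after Grimme, 1 M).

Each drawing has a single molecule on its left side.

From 1 atm to 1 M neither free-energy barrier moves: in each reaction one species becomes one saddle point. What is left of the last step once the standard state is set aside, about +0.1 in the first reaction and about +0.1 kcal/mol in the second, is the low modes' treatment after Grimme.

The two barriers lie within 1.0 kcal/mol of each other at both ends of the series, in electronic energy and in free energy (low modes after Grimme, 1 M). Step by step, the first reaction's barrier less the second's changes by +1.6 with zero-point energy, by +0.2 on the way to enthalpy, by -0.7 on the way to free energy and by +0.1 kcal/mol in the last step: together +1.2 kcal/mol, from -0.4 kcal/mol in electronic energy to +0.8 kcal/mol in free energy (low modes after Grimme, 1 M); a plus raises the first reaction's barrier against the second's. The largest of the four parts is that of zero-point energy; in 81 of every 100 pairs of this kind (a hydrogen at the changing bonds in one reaction alone; both from one molecule to more than one) drawn as this one is, computed alike, in which one step leads at all, the same step leads; zero-point energy and the step to free energy pull against each other. With zero-point energy the second reaction's barrier changes by -6.2 and the first reaction's by -4.6 kcal/mol: the lower step, by 1.6 kcal/mol, is the second reaction's.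

C3-H3 breaks at the formyl end of the chain, on the carbon that also holds O13 and N10.

Across the epoxide and the formyl chain, above 2,500 cm-1 the first reaction has fourteen modes in the reactant and fourteen at the saddle point, the second seven and six; in both the first count equals the number of bonds to hydrogen atoms; the second reaction has one such mode fewer at its saddle point and one bond to hydrogen that breaks, C3-H3; the first reaction has none fewer and none that breaks. Split into stretches of bonds to hydrogen and everything else, of the two zero-point steps the modes above 2,500 cm-1 give -0.9 in the first reaction and -4.4 kcal/mol in the second, 3.5 kcal/mol apart, the lower in the second reaction; all other modes together give -3.7 in the first and -1.8 kcal/mol in the second. Back with the epoxide and the formyl chain, in this pair, as in 82 of 100 of its kind, the lower zero-point step is that of the reaction with a hydrogen among the atoms whose bonds form or break; here every pair of the kind is counted, whichever step leads, and only the two zero-point steps are compared.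

Stretches of bonds to hydrogen make up the modes above 2,500 cm-1; the second reaction's saddle point has one such stretch fewer than the reactant, that of the bond to hydrogen that breaks, and that stretch's zero-point energy comes off the barrier; the modes above 2,500 cm-1 put 3.5 kcal/mol between the two zero-point steps, and all other modes together take back 1.9 kcal/mol of it.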